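`[RhH2+:4]<-1<-2(<-[CH:3]([C@@H]3[C@H]4CC(CCCCC(O)=O)=C[C@H]4C[C@H]3O)=[CH2:5]2)(<-[P:6](CC[P:2]1(c1ccccc1)c1ccccc1)(c1ccccc1)c1ccccc1)<-[OH]C`

Next to Rh4 sit the phosphorus atoms P2 and P6, an oxygen, the hydrogen H4 with a second hydrogen, and the alkene C3-C5, held side-on: `[RhH2+:4]<-1<-2(<-[CH:3]([C@@H]3[C@H]4CC(CCCCC(O)=O)=C[C@H]4C[C@H]3O)=[CH2:5]2)(<-[P:6](CC[P:2]1(c1ccccc1)c1ccccc1)(c1ccccc1)c1ccccc1)<-[OH]C>>[RhH+:4]<-1(<-[P:2](CC[P:6]1(c1ccccc1)c1ccccc1)(c1ccccc1)c1ccccc1)([C@H:3]([C@H]1[C@@H](C[C@H]2[C@@H]1CC(=C2)CCCCC(=O)O)O)[CH3:5])<-[OH]C`. OrbMol v2 (a neural network potential) gave coordinates and energies. The ligands on Rh4 at the start include bis(diphenylphosphino)ethane and methanol. C3 carries a pair of fused carbon rings, which bear a hydroxyl group and a chain ending in a carboxylic acid, and C5 is a terminal methylene carbon. You asked what this complex does next, and the drawing tells it in one line. The change drawn is an insertion of an alkene into one rhodium-hydrogen bond of a cationic dihydride. C5-H4 forms, and Rh4-H4 and Rh4-C5 pass into an agostic contact. C3 stays on Rh4 as an alkyl carbon, the second hydrogen stays on the metal too, and C5 ends as a methyl group. A few things remain open in the drawing. Does the alkene need to turn before H4 can reach C5? At the start the alkene is already lined up with the bond from Rh4 to H4. What holds H4 and C5 once they are joined? At the end H4 and C5 are held by Rh4 in an agostic contact, which the drawing omits. How many ligand arrangements went into the calculation? One arrangement of the ligands was computed. Is there a partner ion beside the cation? The complex bears a single positive charge, with no counterion. Now follow the shape through the three points, beginning with the bonds on the move. Rh4-H4 is 1.58 Å at the start, 1.62 Å at the saddle point and 1.84 Å at the end. Rh4-C5 is 2.23 Å in the transition structure, against 2.24 Å at the start and 2.31 Å at the end. C3-C5 comes to 1.42 Å in the transition structure, against 1.38 Å at the start and 1.50 Å at the end. C5-H4 is 1.19 Å at the end. The saddle-point length of C5-H4 is left out, as the method fixes it less well. Then come the atoms that stay on the metal. At the transition state Rh4-C3 is 2.14 Å, at the end 2.05 Å. At the transition state Rh4-P6 measures 2.33 Å; it is 2.37 Å at the start and 2.24 Å at the end. Rh4-P2 passes from 2.27 Å through 2.32 Å at the transition state to 2.37 Å. OrbMol v2 imitates ωB97M-V/def2-TZVPD, and a small network trained at this level on similar steps corrected its electronic energies. Now the energies. Gas-phase electronic energy is meant, counted from the starting form. The step passes through a saddle point 3.6 kcal/mol above the start. The barrier comes from one starting conformer. The step ends 1.8 kcal/mol below its start. Keep one last point beside both energies. The electronic energies include no zero-point energy, while a hydrogen moves in this step.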